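How high is the barrier for `COC(=O)[C:4]#[N+:1][N-:2]C.C/[CH:3]=[CH:8]\C=O>>COC(=O)[C:4]1=[N:1][N:2](C)[C@H:8](C=O)[C@@H:3]1C`, and what does its transition state look like?

Start with what the forecaster could see, and what it could not. It had the two structures and the list of bonds that change, and it had no number from the calculation. You are in the same position when you read the drawing, so let us read it together.

The step drawn here, read from left to right, is a 1,3-dipolar cycloaddition of a nitrile imine to an alkene.

Partner A is `C[N-:2][N+:1]#[C:4]C(=O)OC`, which bears N1, N2 and C4, and partner B is `C/[CH:3]=[CH:8]\C=O`, which bears C3 and C8.

In partner A, C4 carries the ester group and is drawn with a triple bond to N1, while N2 carries a methyl group. In partner B, C3 carries a methyl group and is drawn with a double bond to C8, which carries the aldehyde group. Two bonds form, C4-C3 and N2-C8. The product holds a ring of five atoms, C4, N1, N2, C8 and C3, with C4-N1 drawn as a double bond and C3-C8 drawn as a single bond.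

Now follow the forecaster's reasoning from those structures. The forecaster reasoned that C4 should stay the electron-rich end of partner A even with the ester on it. The forecaster argued that the conjugated aldehyde should polarise partner B and make C3 the electrophilic site. It expected the pairing of C4 with C3 to be the main orbital interaction. It expected C4-C3 to be clearly shorter at the transition state than N2-C8. It reasoned that N2 would be the less nucleophilic end and that N2-C8 would lag. The forecaster thought the methyl group on C3 and the aldehyde on C8 would keep that difference from growing extreme. The forecaster reasoned that forming two new bonds while losing only pi bonding should make the step strongly exothermic, and it concluded that the transition state should be early. The forecaster judged the dipole reactive and partner B activated. It thought the ester on C4 would temper the dipole, and it expected the cis arrangement and the methyl group to add to the barrier.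

Let us turn to the computed structures. The path runs in one stage, through a saddle point with a single imaginary frequency of 269i cm-1.

The optimised structure has C4-C3 measuring 2.28 Å at the transition state. As to that carbon-carbon distance, the forecast of 2.22 Å for C4-C3 proved 0.06 Å too short, which counts as a hit.

On the nitrogen side the structure has N2-C8 measuring 2.56 Å. The forecast of 2.60 Å for N2-C8 proved 0.04 Å too long, which counts as a hit.

For scale, the finished ring has C4-C3 measuring 1.52 Å at the product end of the path and N2-C8 measuring 1.47 Å.

Distances are only one way of looking at the bonding, so we also need a second measure, and bond orders are Wiberg bond orders in the IAO basis and charges are IAO charges, at B3LYP-D3(BJ)/def2-SVP. The two new contacts carry a bond order of 0.26 for C4-C3 at the transition state and a bond order of 0.13 for N2-C8. Among the bonds of the two partners stand a bond order of 1.98 for C4-N1, a bond order of 1.59 for C3-C8 and a bond order of 1.57 for N2-N1.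

Put on a common scale, C4-C3 stands at 26% of its change in bond order, and N2-C8 stands at 14% of its change in bond order. The calculation assigns a synchronicity of 0.69 at the transition state. The two forming bonds have made 20% of their change in bond order on average at the transition state. The blind forecast that the transition state would be early holds: this is an early transition state.

Electrons have moved between the partners by this point: partner A has given up 0.08 e of charge at the transition state, and partner B has taken up 0.08 e of charge at the transition state. Energies come next, and what follows is electronic energy at ωB97M-V/def2-TZVP on geometries from B3LYP-D3(BJ)/def2-SVP in the gas phase, with each barrier counted from the complex of the two partners, wherever nothing else is named. On the orbitals, the gap from the HOMO of partner B to the LUMO of partner A at B3LYP-D3(BJ)/def2-SVP, 5.6 eV, is larger than the gap from the HOMO of partner A to the LUMO of partner B at B3LYP-D3(BJ)/def2-SVP, 4.8 eV.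

What does it cost to bend the partners into their saddle-point shapes? The electronic distortion energy of partner A at B3LYP-D3(BJ)/def2-SVP in the gas phase, 9.9 kcal/mol, is larger than that of partner B, 4.1 kcal/mol. Against that cost stands an electronic interaction energy of -14.9 kcal/mol between the two distorted partners at the transition state at B3LYP-D3(BJ)/def2-SVP in the gas phase.

Over the whole step the calculation gives a reaction energy that comes to -62.2 kcal/mol in electronic energy between the minima at the two ends of the path at ωB97M-V/def2-TZVP//B3LYP-D3(BJ)/def2-SVP in the gas phase.

That leaves your first question, the height of the climb. In the calculation it comes out as a barrier of 9.8 kcal/mol in electronic energy above the complex of the two partners at ωB97M-V/def2-TZVP//B3LYP-D3(BJ)/def2-SVP in the gas phase. The blind forecast of 11.0 kcal/mol for the barrier in electronic energy above the complex of the two partners at ωB97M-V/def2-TZVP//B3LYP-D3(BJ)/def2-SVP in the gas phase proved 1.2 kcal/mol too high, which counts as a hit.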